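In `F[C:7]([CH:1]=[C:10]=[O:8])=[O:2].C[CH:6]=[O:3]>>C[C@H:6]1[O:2][C:7](F)=[CH:1][C:10](=[O:8])[O:3]1`, C7 carries a fluorine atom and the doubly bonded oxygen O2, and C1 next to it carries one hydrogen. C10 carries the doubly bonded oxygen O8, while C6 carries a methyl group, one hydrogen and the doubly bonded oxygen O3.

The step drawn here, read from left to right, is a [4+2] cycloaddition of an alpha-oxoketene with a carbonyl compound to a 1,3-dioxin-4-one.

What are the two molecules? In the alpha-oxoketene `[O:8]=[C:10]=[CH:1][C:7](=[O:2])F`, C10 is the carbonyl carbon of the ketene and C1 is its other carbon. An acyl fluoride group on C1 holds C7 and O2. The carbonyl compound `C[CH:6]=[O:3]` is acetaldehyde, and C6 and O3 are the two atoms of its aldehyde group. The chain O2, C7, C1, C10 offers four atoms to the new ring and the aldehyde offers two.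

Which bonds are new? Two bonds form and none breaks. O2-C6 joins the acyl oxygen to the aldehyde carbon. C10-O3 joins the ketene carbon to the aldehyde oxygen.

What happens to the bonds already there? O2-C7 drops to a single bond. C1-C10 drops to a single bond. C6-O3 drops to a single bond. C7-C1 rises to a double bond.

What is new in the product? The molecule `C[C@@H:6]1[O:3][C:10](=[O:8])[CH:1]=[C:7](F)[O:2]1` holds a six-membered ring of C6, O2, C7, C1, C10 and O3, with one carbon-carbon double bond in it. C6 now bears two ring oxygens beside its methyl group and hydrogen, and it is drawn as a stereocentre. Fluorine stands on the ring alkene carbon C7, and C10 now bears the ring oxygen O3 beside its carbonyl oxygen O8.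

Counted from the complex of the two partners: electronic energies, gas phase, geometries from B3LYP-D3(BJ)/def2-SVP throughout. From the separated molecules this step's barrier at B3LYP/def2-SVP reads 2.7 kcal/mol; they first bind to a complex 3.3 kcal/mol below them, and from that complex the barriers here are counted. The depth of the complex is no sharp number here: in a double-zeta basis close partners borrow each other's basis functions, and that lowers both the complex and the transition state by a few kcal/mol against the separated molecules.

-1.2 kcal/mol: by so much this step's barrier moves from B3LYP/def2-SVP, 6.0 kcal/mol, to B3LYP-D3(BJ)/def2-SVP, 4.8 kcal/mol. Its class, 248 steps computed alike, has a median of -0.7 kcal/mol for that change, with eight of ten from -1.7 kcal/mol to +1.4 kcal/mol: this step lies inside that span. For a next step of this class computed alike: add the class's median to the barrier at B3LYP/def2-SVP and allow for 2.1 kcal/mol: in eight of ten or more of these steps the sum lay that near the barrier at B3LYP-D3(BJ)/def2-SVP. For this step too the sum came within the allowance: 5.3 kcal/mol, 0.5 kcal/mol from its barrier at B3LYP-D3(BJ)/def2-SVP; taken as it is, the barrier at B3LYP/def2-SVP misses that at B3LYP-D3(BJ)/def2-SVP by 1.2 kcal/mol; this step is itself among the 248 steps counted.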